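The ring of atoms in which the bonds change can be read from the labels of the reaction as drawn: `CC(C)(C)/[CH:2]=[N+:1](/C)[O-:7].FC(F)(F)[C:9]#[CH:5]>>CC(C)(C)[C@@H:2]1[N:1](C)[O:7][C:9](C(F)(F)F)=[CH:5]1`.

The step drawn here, read from left to right, is a 1,3-dipolar cycloaddition of a nitrone to an alkyne.

Which atoms make up that ring? At the saddle point the reacting atoms form a ring of five atoms: C2, N1 and O7 from the nitrone, C9 and C5 from the alkyne.

What does the nitrone carry? Its carbon, C2, bears a tert-butyl group and one hydrogen, and a double bond joins it to N1. N1 bears a methyl group and O7. The drawing gives N1 a formal positive charge and O7 a formal negative charge.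

What does the alkyne carry? Its triple bond joins C5, which bears one hydrogen, to C9, which bears a trifluoromethyl group.

Which atom of the one molecule meets which atom of the other? C2 meets C5, and O7 meets C9. The oxygen thus ends up on the carbon with the trifluoromethyl group, and the carbon with the tert-butyl group is joined to the carbon with the hydrogen.

Which bonds change? Two bonds form: C2-C5 and O7-C9. C2-N1 drops to a single bond. C5-C9 drops to a double bond. No bond breaks as drawn.

What is new in the product? The two new bonds close a ring, and the drawing shows no formal charges. C2 is now a stereocentre, bearing its tert-butyl group and its hydrogen. C9 bears O7 and the trifluoromethyl group, and C5 keeps its hydrogen.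

In this class two molecules meet at the saddle point; level, geometries and harmonic frequencies: B3LYP-D3(BJ)/def2-SVP, gas phase; both barriers count from the separated molecules.

Vibrations keep half a quantum each even at absolute zero: the zero-point energy; its change on the way to the saddle point goes into the barrier.

The barrier goes from 6.8 kcal/mol in electronic energy to 7.6 kcal/mol with zero-point energy: by +0.8 kcal/mol.

203 reactions of the class are counted: their median correction is +1.1 kcal/mol, and four of five run from +0.8 kcal/mol to +1.4 kcal/mol.

For a further reaction of the class: its electronic barrier plus 1.1 kcal/mol, margin 0.3 kcal/mol: enough in at least four of five counted reactions.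

For this reaction the sum is 7.9 kcal/mol, the computed barrier 7.6 kcal/mol: a gap of 0.3 kcal/mol, inside the margin.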